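`C[CH2:9]O.C=[C:5]=[N+:1](C)[O-:8]`

Two bonds have to be made here and one has to go: C9-C5 forms, O8-H9 forms, and C9-H9 breaks. The partners are ethanol, `C[CH2:9]O`, and the small cumulated nitrone-like piece `C=[C:5]=[N+:1](C)[O-:8]`; what comes out is `C=[C:5]([N:1](C)[OH:8])[CH:9](C)O`.

Reading the drawings is simple enough. C9 is the carbon of ethanol that carries the hydroxyl group, a methyl group and the hydrogen H9. C5 is the middle carbon of the other partner, joined on one side to a terminal methylene group and on the other side to N1. N1 carries a methyl group and the oxygen O8, with a formal positive charge on N1 and a formal negative charge on O8. In the product those charges are gone, the former H9 is on O8, and C9 is attached to C5. The double bond drawn between N1 and C5 drops to a single bond. The reacting atoms C9, H9, O8, N1 and C5 close a ring of five atoms at the transition state.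

That leaves the questions a drawing does not settle. How high is the climb? Where on the way does the transition state lie? Does the hydrogen move in the same stage as the carbon-carbon bond, or in a separate one? And which of the changes has come further at the top?

Two conventions are needed for what comes next. On the energies, what follows is electronic energy at B3LYP-D3(BJ)/def2-SVP in the gas phase wherever nothing else is named, with each barrier counted from the complex of the two partners. On the bonds, the bond orders are of Wiberg's kind, in the IAO basis.

Now walk the path from the reactant end. The thing to watch on the way up is H9, held between C9 and O8, and the gap from C9 to C5. The calculation finds that at 24% of the stretch of the path in which the bonds change the electronic energy at B3LYP-D3(BJ)/def2-SVP in the gas phase is 29.2 kcal/mol above the complex of the two partners, with C9-C5 at 2.44 Å (bond order 0.11), O8-H9 at 1.50 Å (0.16), C9-H9 at 1.16 Å (0.74).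

Where is the top from there? The calculation finds that the transition state lies at 35% of the stretch of the path in which the bonds change. As a second reading of its position, judged by how far the bond changes have come, the transition state is central. For the climb itself the calculation gives a barrier of 37.2 kcal/mol in electronic energy above the complex of the two partners at B3LYP-D3(BJ)/def2-SVP in the gas phase. On the same geometries it also gives a barrier of 39.3 kcal/mol in electronic energy above the complex of the two partners at ωB97M-V/def2-TZVP//B3LYP-D3(BJ)/def2-SVP in the gas phase.

Next, the matter of stages. According to the calculation, along the path the bonds change in one stage. What stands where at the top? For the new bond to oxygen, O8-H9 is further along than C9-C5 at the transition state. For the bond that ethanol gives up, at the transition state, C9-H9 is further along than C9-C5. The same can be asked by the halfway marks of the bonds. For the hydrogen the calculation has it that C9-H9 is half changed at 34% of the stretch of the path in which the bonds change and that O8-H9 is half changed at 34% of that stretch. For the carbon-carbon link, C9-C5 is half changed at 46% of that stretch.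

What remains is the product end of the stretch. There the points to check are whether H9 has settled on O8, how close C9 has come to C5, and where the energy stands against the starting complex. The calculation finds that at 100% of the stretch of the path in which the bonds change the electronic energy at B3LYP-D3(BJ)/def2-SVP in the gas phase is -4.6 kcal/mol above the complex of the two partners, with C9-C5 at 1.86 Å (bond order 0.84), O8-H9 at 0.96 Å (0.82), C9-H9 at 1.96 Å (0.03).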